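Look at the groups around the reacting atoms in this reaction: `C[C@:4]1(c2ccc(C#N)cc2)[CH:7]=[CH:8][CH2:5][S:6]1(=O)=O>>C/[C:4](c1ccc(C#N)cc1)=[CH:7]\[CH:8]=[CH2:5].O=[S:6]=O`. As drawn, from left to right, this step is a cheletropic loss of sulfur dioxide from a 3-sulfolene to a diene. What do you find at the atoms that react? Start with the five-membered ring of the reactant: going round it you meet C4, C7, C8, C5 and S6, and then C4 again. S6 carries two oxygens, each doubly bonded as drawn, and its links to carbon are C4-S6 and C5-S6. What sits on C4? A methyl group and a para-cyanophenyl group, with the cyano group opposite the benzene carbon attached to C4. With S6 and C7, that makes four different neighbours, so C4 is a stereocentre as drawn. C4 bears no hydrogen. C5 is a methylene carbon with two hydrogens and no other substituent. C7 and C8 carry one hydrogen each and share the one carbon-carbon double bond of the ring.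

Which bonds change? Two bonds break, C4-S6 and C5-S6, and both belong to the same sulfur. No bond forms between atoms that were unbonded in the reactant. Within the carbon chain, C4-C7 rises to a double bond, C8-C5 rises to a double bond, and C7-C8 drops to a single bond. What is new in the products? S6 now bears its two oxygens and no carbon: that is sulfur dioxide, `O=S=O`. The ring is gone from the organic product, `[CH2:5]=[CH:8]/[CH:7]=[C:4](\C)c1ccc(C#N)cc1`, an open chain with two carbon-carbon double bonds. In it, C4 keeps the methyl and para-cyanophenyl groups and is no longer a stereocentre, and C5 is a terminal methylene carbon.

B3LYP-D3(BJ)/def2-SVP for energies, geometries and harmonic frequencies alike, an ideal gas at 298.15 K and 1 atm; in this class one molecule passes through the saddle point, and barriers count from the reactant at its lowest located minimum. From electronic to Gibbs free energy a barrier adds three changes: zero-point energy, thermal enthalpy, and entropy times minus the temperature. The barrier goes from 18.0 kcal/mol in electronic energy to 15.3 kcal/mol in free energy: by -2.7 kcal/mol. By itself the entropy term is -1.2 kcal/mol: on one molecule's way to the saddle point, translation and nearly all rotation stay as they were. Over 488 counted reactions of the class: a median of -2.6 kcal/mol, -3.3 kcal/mol to -1.8 kcal/mol for four in five; here it lies inside that range. Among these reactions a correction of -2.6 kcal/mol brought the electronic barrier to the one in free energy, within a margin of 0.8 kcal/mol, in at least four cases in five. What the median correction gives here, 15.4 kcal/mol, misses the computed 15.3 kcal/mol by 0.1 kcal/mol: inside the margin. On the same geometries the more reliable ωB97M-V/def2-TZVP gives this step an electronic barrier of 32.6 kcal/mol.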